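Let us start with what is on the board. We have `COCC[C:9]#[CH:6]`, a triple bond between C9 and C6. C6 carries one hydrogen and nothing else, and C9 carries a two-carbon chain that ends in a methoxy group. Beside it stands `C[S:4][OH:2]`, in which S4 carries a methyl group and O2, and O2 carries H2.

Sulfur and H2 both have to end up on the carbons of the triple bond, and H2 goes to the carbon that sulfur does not take. That leaves a fork with two branches.

On one branch, drawn as `COCC[C:9]#[CH:6].C[S:4][OH:2]>>COCC[C:9](=[CH2:6])[S@:4](C)=[O:2]`, C9-S4 forms, C6-H2 forms and O2-H2 breaks. The chain and the sulfur then share a carbon, and C6 is a methylene end in `C=C(CCOC)[S@](C)=O`.

On the other branch, drawn as `COCC[C:9]#[CH:6].C[S:4][OH:2]>>COCC/[CH:9]=[CH:6]/[S@:4](C)=[O:2]`, C6-S4 forms, C9-H2 forms and O2-H2 breaks. Now each carbon of the new double bond carries one hydrogen, and `COCC/C=C/[S@](C)=O` has the chain and the sulfur drawn on opposite sides of that double bond.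

Each branch forms two new bonds and breaks one, and O2 stays on S4 in both products. The atoms are the same and the bond broken is the same. The only thing that differs is which alkyne carbon receives which atom.

So we have some questions to put. What do the two transition states look like? How high is each barrier? Which branch does the calculation favour? And where do the two transition states differ from each other?

We begin with the branch that joins sulfur to C9. Its optimised saddle point has C6-H2 at 1.45 Å and C9-S4 at 2.37 Å and O2-H2 at 1.16 Å at the transition state of the sulfur at more substituted carbon path.

Now we go to the branch that joins sulfur to C6. Here the calculation has C9-H2 at 1.47 Å and C6-S4 at 2.33 Å and O2-H2 at 1.15 Å at the transition state of the sulfur at less substituted carbon path.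

Those are the geometries, and the energies come next. Unless something else is named, barriers are counted from the separated molecules and given in electronic energy, in the gas phase, at ωB97M-V/def2-TZVP//B3LYP-D3(BJ)/def2-SVP. With that convention on the board, we can write both barriers down side by side: going from the sulfur at more substituted carbon path to the sulfur at less substituted carbon path raises the barrier in electronic energy above the separated molecules at ωB97M-V/def2-TZVP//B3LYP-D3(BJ)/def2-SVP in the gas phase by 1.3 kcal/mol, from 14.4 kcal/mol to 15.7 kcal/mol. On the question of the fork, the sulfur at more substituted carbon path is favoured over the sulfur at less substituted carbon path, of the paths computed.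

Now we look for what sets the two saddle points apart, one question at a time, and we need a word on how progress is counted. The bond orders are of Wiberg's kind, in the IAO basis, at B3LYP-D3(BJ)/def2-SVP.

Where along the reaction does each saddle point stand? The transition state is central in both paths.

How does the transfer of H2 stand on each branch? On this, O2-H2 and C6-H2 are about equally far along at the transition state of the sulfur at more substituted carbon path, and O2-H2 and C9-H2 are about equally far along at the transition state of the sulfur at less substituted carbon path.

Setting the two structures next to each other, the two paths are about the same in the O2-H2 distance, the mean share of their change in bond order that the three forming and breaking bonds have made and the synchronicity, all at the transition state.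

What about the products, measured against the starting molecules? The reaction energy in electronic energy between the separate, relaxed molecules of the two sides at ωB97M-V/def2-TZVP//B3LYP-D3(BJ)/def2-SVP in the gas phase on the sulfur at more substituted carbon path, -30.5 kcal/mol, and that on the sulfur at less substituted carbon path, -29.6 kcal/mol, are about the same.

One line remains for the board, taken from the energies of the geometry calculation: the barrier in electronic energy above the separated molecules at B3LYP-D3(BJ)/def2-SVP in the gas phase on the sulfur at more substituted carbon path, 8.2 kcal/mol, is lower than that on the sulfur at less substituted carbon path, 10.1 kcal/mol.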